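`[CH:5]#[N+:8][O-:9].C[C:1](C(F)(F)F)=[O:6]`

Five atoms form the ring I have to follow: C5, N8, O9, C1 and O6. I write the step down at once, so that I can read it: `[CH:5]#[N+:8][O-:9].C[C:1](C(F)(F)F)=[O:6]>>C[C@@:1]1(C(F)(F)F)[O:9][N:8]=[CH:5][O:6]1`. The step drawn here, read from left to right, is a 1,3-dipolar cycloaddition of a nitrile oxide to a carbonyl group.

I take the left partner. It is a chain of three heavy atoms. C5 carries one hydrogen and is joined to N8 by a triple bond. N8 carries the positive charge. O9 sits at the other end of the chain, joined to N8 by a single bond, and it carries the negative charge. Now the right partner. C1 carries a methyl group and a trifluoromethyl group, and it is joined to O6 by a double bond.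

I match the ends. O9 has to reach C1. C5 has to reach O6. So two bonds form: C5-O6 and O9-C1. O6-C1 drops to a single bond. C5-N8 is drawn triple on the left and double on the right. In the drawn product, C1 has four single bonds: to the methyl carbon, to the trifluoromethyl carbon, to O9 and to O6. C5 keeps its hydrogen. The ring reads C1, O9, N8, C5, O6 and back to C1.

That settles the drawing. I need numbers now. What follows is electronic energy at B3LYP-D3(BJ)/def2-SVP in the gas phase wherever nothing else is named, with each barrier counted from the complex of the two partners. The bond orders are of Wiberg's kind, in the IAO basis.

I fix my eye on C5 and O6, and on O9 and C1. 25% into the stretch of the path in which the bonds change, the electronic energy at B3LYP-D3(BJ)/def2-SVP in the gas phase stands at 14.9 kcal/mol above the complex of the two partners; C5-O6 is 2.14 Å long (bond order 0.15), O9-C1 is 2.22 Å long (0.18).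

I want the saddle point next. Where does the transition state lie? The transition state comes at 40% of the stretch of the path in which the bonds change. What do C5-O6 and O9-C1 look like at that point? 40% into the stretch of the path in which the bonds change, the electronic energy at B3LYP-D3(BJ)/def2-SVP in the gas phase stands at 17.3 kcal/mol above the complex of the two partners; C5-O6 is 1.97 Å long (bond order 0.32), O9-C1 is 2.11 Å long (0.30).

How high is the barrier? The calculation gives a barrier in electronic energy above the complex of the two partners at B3LYP-D3(BJ)/def2-SVP in the gas phase that comes to 17.3 kcal/mol. Beside it I place a barrier in electronic energy above the complex of the two partners at ωB97M-V/def2-TZVP//B3LYP-D3(BJ)/def2-SVP in the gas phase that comes to 18.1 kcal/mol.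

How far have the bond changes come at the transition state? Judged by how far the bond changes have come at the transition state, 30% on average (under 40% early, over 60% late), the transition state is early; the per cent of the stretch says where it lies on the way, which is another measure. I note the shape of the whole path as well. The path runs in one stage.

I turn to C5-O6 and O9-C1 again. 97% into the stretch of the path in which the bonds change, the electronic energy at B3LYP-D3(BJ)/def2-SVP in the gas phase stands at 21.9 kcal/mol below the complex of the two partners; C5-O6 is 1.38 Å long (bond order 1.01), O9-C1 is 1.56 Å long (0.85). At 97% of that stretch the path is not yet at its end: the energy there lies 5.9 kcal/mol above the minimum at the product end of the path. The step carries a -27.8 kcal/mol reaction energy in electronic energy between the minima at the two ends of the path at B3LYP-D3(BJ)/def2-SVP in the gas phase. This step's reaction energy is better taken from ωB97M-V/def2-TZVP, which on the same geometries gives -35.7 kcal/mol.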